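`OCC1(CO)[O:4][CH2:3]1`

H3a-H3b, C3-H3a, C3-H3b and C3-O4 are the bonds at stake in `OCC1(CO)[O:4][CH2:3]1>>[H][H].OCC1(CO)[O+:4]=[C-:3]1`. What is called its class here: steps of two public data sets, computed anew, whose bonds form, break and change in order between the same elements and in the same pattern as this one's.

What is the molecule that reacts? It is an epoxide: a three-membered ring of two carbons and one oxygen. The ring oxygen is O4. One ring carbon is C3, a methylene carbon that bears the two hydrogens H3a and H3b. The other ring carbon carries no label and no hydrogen. It is a quaternary carbon with two hydroxymethyl groups, each ending in a hydroxyl group. The bonds of these groups stand on no list of change in this step.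

What surrounds the reacting atoms as drawn? C3 has four neighbours: H3a, H3b, O4 and the quaternary ring carbon. O4 has two neighbours: C3 and that same quaternary carbon. Each of H3a and H3b is bonded to C3 alone. The reactant carries no formal charge on any atom.

Which bonds are lost? C3-H3a breaks and C3-H3b breaks. Two bonds break, and both belong to the same carbon. The oxygen keeps its place in the ring, and neither hydrogen ends up on it.

Which bond is made? H3a-H3b forms, and it is the one new bond between atoms that were unbonded in the reactant. Its two hydrogens make up a separate molecule, dihydrogen.

What is new in the other product? C3-O4 rises to a double bond inside the three-membered ring, which stays closed. C3 now bears no hydrogen and a formal negative charge, and O4 bears a formal positive charge.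

Both barriers are electronic energies in the gas phase, counted from the minimum at the reactant end of the path, on geometries from B3LYP-D3(BJ)/def2-SVP.

Between B3LYP/def2-SVP and B3LYP-D3(BJ)/def2-SVP this step's barrier moves by -0.8 kcal/mol: from 95.9 kcal/mol to 95.1 kcal/mol. Over 75 steps of the class, computed alike, that change has a median of -0.7 kcal/mol; its middle eight tenths run from -0.9 kcal/mol to -0.5 kcal/mol: this step lies inside that span. For a next step of this class computed alike: add the class's median to the barrier at B3LYP/def2-SVP and allow for 0.2 kcal/mol: in eight of ten or more of these steps the sum lay that near the barrier at B3LYP-D3(BJ)/def2-SVP. For this step the sum is 95.2 kcal/mol and the barrier at B3LYP-D3(BJ)/def2-SVP 95.1 kcal/mol: 0.1 kcal/mol apart, within the allowance; without the median added the miss is 0.8 kcal/mol; this step is one of the 75 steps counted.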